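`[CH:1]#[N+:3][CH2-:8].CN(C)C(=O)C[C:6]#[CH:4]`

Same in both reactions: the partner `[CH:1]#[N+:3][CH2-:8]`, an alkyne with a terminal carbon C4 and an inner carbon C6, and the two bonds that must form, C1-C4 and C8-C6. Nothing else differs in the reacting part. As drawn, the dimethylcarbamoyl member is `[CH:1]#[N+:3][CH2-:8].CN(C)C(=O)C[C:6]#[CH:4]>>CN(C)C(=O)C[C:6]1=[CH:4][CH:1]=[N:3][CH2:8]1` and the 4-(trifluoromethyl)phenyl member is `[CH:1]#[N+:3][CH2-:8].FC(F)(F)c1ccc(C[C:6]#[CH:4])cc1>>FC(F)(F)c1ccc(C[C:6]2=[CH:4][CH:1]=[N:3][CH2:8]2)cc1`. Each product carries a five-membered ring with one nitrogen in it.

What changes is one group. In the dimethylcarbamoyl member, the methylene attached to C6 carries the amide carbonyl carbon. In the 4-(trifluoromethyl)phenyl member, that methylene carries a benzene ring with the trifluoromethyl group at the para position. The varied group sits on no atom that gains a bond: one methylene carbon stands between it and C6.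

Open questions for later me. What does this swap do to the barrier? C6 is the reacting atom nearest the group, so how does C8-C6 compare with C1-C4 in each member? Where does each step end?

Convention for these notes: energies are given in electronic energy at ωB97M-V/def2-TZVP//B3LYP-D3(BJ)/def2-SVP in the gas phase and a barrier is counted from the complex of the two partners, unless something else is named. On the barrier, going from the dimethylcarbamoyl member to the 4-(trifluoromethyl)phenyl member raises the barrier in electronic energy above the complex of the two partners at ωB97M-V/def2-TZVP//B3LYP-D3(BJ)/def2-SVP in the gas phase by 2.2 kcal/mol, from 12.5 kcal/mol to 14.7 kcal/mol.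

Now the transition states, one member at a time. Bond orders are Wiberg bond orders in the IAO basis, at B3LYP-D3(BJ)/def2-SVP. How far has C8-C6 come, set against C1-C4, in the dimethylcarbamoyl member? At the transition state of the dimethylcarbamoyl member, C1-C4 and C8-C6 are about equally far along. Now the other member: C1-C4 and C8-C6 are about equally far along at the transition state of the 4-(trifluoromethyl)phenyl member. Setting the two side by side, the two members are about the same in the mean share of their change in bond order that the two forming bonds have made, the share of its change in bond order that C1-C4 has made, the share of its change in bond order that C8-C6 has made and the synchronicity, all at the transition state. As for the place of the saddle point on the path, the transition state is early in both members.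

Then the far end of the path: the reaction energy in electronic energy between the minima at the two ends of the path at ωB97M-V/def2-TZVP//B3LYP-D3(BJ)/def2-SVP in the gas phase for the 4-(trifluoromethyl)phenyl member, -89.8 kcal/mol, is higher than that for the dimethylcarbamoyl member, -91.3 kcal/mol.

One more pair of barriers goes beside the pair above. The dimethylcarbamoyl member has a barrier of 11.2 kcal/mol in electronic energy above the complex of the two partners at B3LYP-D3(BJ)/def2-SVP in the gas phase for the dimethylcarbamoyl member. The 4-(trifluoromethyl)phenyl member has a barrier of 13.7 kcal/mol in electronic energy above the complex of the two partners at B3LYP-D3(BJ)/def2-SVP in the gas phase for the 4-(trifluoromethyl)phenyl member.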